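Six atoms carry every change in this step, and it pays to trace them before asking for any energy. In the reactant `CC(C)(C)O[C@H:5]([O:1][CH:2]=[CH2:9])[CH:4]=[CH2:7]` the chain runs C9, C2, O1, C5, C4, C7, with a methylene group at each end. At the saddle point the reacting atoms form a ring of six atoms, of boat shape. What has to happen in that ring? C9-C7 forms, joining the two methylene ends. O1-C5 breaks. C2-O1 rises to a double bond, C5-C4 rises to a double bond. C9-C2 drops to a single bond, and C4-C7 drops to a single bond. The tert-butoxy group on C5 stays where it is, outside the ring. The product is `CC(C)(C)O/[CH:5]=[CH:4]\[CH2:7][CH2:9][CH:2]=[O:1]`, an aldehyde at one end of the chain and an enol ether at the other.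

So much can be read from the drawings. What cannot be read from them is the height of the saddle point, and a height means nothing until its conventions are fixed. Which level, which medium, which kind of energy, counted from where? For what comes next, the level is B3LYP-D3(BJ)/def2-SVP in the gas phase and the energies are given in electronic energy, unless something else is named; a barrier is counted from the reactant at its lowest located minimum. The saddle point and the minima on both sides were optimised at that level; each other level is a single point on those structures.

How high is the barrier at the geometry's own level, and what do the two other levels make of the same step? The climb to the boat-shaped ring comes out as a barrier of 24.9 kcal/mol in electronic energy above the reactant at its lowest located minimum at B3LYP-D3(BJ)/def2-SVP in the gas phase. The second level assigns the step a barrier of 26.5 kcal/mol in electronic energy above the reactant at its lowest located minimum at PBE0-D3(BJ)/def2-TZVP//B3LYP-D3(BJ)/def2-SVP in the gas phase. With the third, the same step has a barrier of 31.5 kcal/mol in electronic energy above the reactant at its lowest located minimum at ωB97M-V/def2-TZVP//B3LYP-D3(BJ)/def2-SVP in the gas phase.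

What lies on the other side of the saddle point? For the step from reactant to aldehyde the geometry's own level yields a reaction energy of -18.5 kcal/mol in electronic energy between the separate, relaxed molecules of the two sides at B3LYP-D3(BJ)/def2-SVP in the gas phase. Next stands a reaction energy of -19.3 kcal/mol in electronic energy between the separate, relaxed molecules of the two sides at PBE0-D3(BJ)/def2-TZVP//B3LYP-D3(BJ)/def2-SVP in the gas phase. The third entry is a reaction energy of -17.5 kcal/mol in electronic energy between the separate, relaxed molecules of the two sides at ωB97M-V/def2-TZVP//B3LYP-D3(BJ)/def2-SVP in the gas phase.

How wide is the distance between each single-point barrier and the one at the geometry's own level? Taking the levels in the same order, in electronic energy in the gas phase, the change from B3LYP-D3(BJ)/def2-SVP to PBE0-D3(BJ)/def2-TZVP//B3LYP-D3(BJ)/def2-SVP raises the barrier, counted from the reactant at its lowest located minimum, by 1.6 kcal/mol. For the remaining level, in electronic energy in the gas phase, the change from B3LYP-D3(BJ)/def2-SVP to ωB97M-V/def2-TZVP//B3LYP-D3(BJ)/def2-SVP raises the barrier, counted from the reactant at its lowest located minimum, by 6.6 kcal/mol.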